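`C/[CH:8]=[CH:9]/[CH2:6][O:7][c:4]1cc[c:3](-c2ccco2)[cH:11][cH:1]1`

How does the side chain of this aryl ether move from O7 onto the ring carbon C1, and how high is the barrier on the way?

Start with the bonds to make and break: C1-C8 has to form and O7-C6 has to break in `C/[CH:8]=[CH:9]/[CH2:6][O:7][c:4]1cc[c:3](-c2ccco2)[cH:11][cH:1]1>>C[C@@H:8]([CH:9]=[CH2:6])[C@H:1]1[C:4](=[O:7])C=C[C:3](c2ccco2)=[CH:11]1`. As drawn, from left to right, this step is a Claisen-type [3,3]-sigmatropic rearrangement of an allyl vinyl or allyl aryl ether, sulfide or amine.

Let us take the atoms one at a time. On the left, O7 joins the ring carbon C4 to the methylene carbon C6. C6 is bonded to C9, and a double bond links C9 to C8, which carries the methyl group. The furan ring is attached to C3, opposite C4 in the benzene ring. Now read the atoms C1, C4, O7, C6, C9 and C8 as a chain: its two end atoms are the pair that join, and the bond in its middle is the one that breaks.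

On the right, O7 is the carbonyl oxygen of a ring ketone at C4. C1 holds a hydrogen and is bonded to C8, and C8 still carries the methyl group. C6 is now a terminal methylene carbon. So C4-O7 rises to a double bond, C6-C9 rises to a double bond, and C9-C8 drops to a single bond. In the ring, C1-C4 and C1-C11 drop to single bonds, and C11-C3 rises to a double bond. The furan ring stays on C3. No atom is gained or lost, and neither side carries a formal charge.

Two conventions apply to the numbers from here on. To begin with, what follows is electronic energy at B3LYP-D3(BJ)/def2-SVP in the gas phase, with each barrier counted from the minimum at the reactant end of the path, wherever nothing else is named. Also, bond orders are Wiberg bond orders in the IAO basis.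

Now watch C1-C8 and O7-C6: 25% into the stretch of the path in which the bonds change, the electronic energy at B3LYP-D3(BJ)/def2-SVP in the gas phase stands at 28.2 kcal/mol above the minimum at the reactant end of the path; C1-C8 is 2.65 Å long (bond order 0.08), O7-C6 is 1.91 Å long (0.54).

Do the two bonds change together, or one after the other?

Along the path C1-C8 lags behind O7-C6.

Where does the transition state lie?

The transition state lies at 59% of the stretch of the path in which the bonds change. At that saddle point the calculation finds a barrier that comes to 34.8 kcal/mol in electronic energy above the minimum at the reactant end of the path at B3LYP-D3(BJ)/def2-SVP in the gas phase. Beside it stands a barrier that comes to 42.3 kcal/mol in electronic energy above the minimum at the reactant end of the path at ωB97M-V/def2-TZVP//B3LYP-D3(BJ)/def2-SVP in the gas phase.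

Now return to C1-C8 and O7-C6: 74% into the stretch of the path in which the bonds change, the electronic energy at B3LYP-D3(BJ)/def2-SVP in the gas phase stands at 33.4 kcal/mol above the minimum at the reactant end of the path; C1-C8 is 2.09 Å long (bond order 0.53), O7-C6 is 2.52 Å long (0.07).

From the point at 74% of that stretch the energy has 19.7 kcal/mol yet to fall to the minimum at the product end of the path. The step comes with a reaction energy that comes to 13.7 kcal/mol in electronic energy between the minima at the two ends of the path at B3LYP-D3(BJ)/def2-SVP in the gas phase. This step's numbers are for its boat transition state, which lies above the chair.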